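Question: in the step `CC(C)[C@@H:4](C(=O)N(C)C)[C:9](=O)[N:3]=[N+:2]=[N-:7]>>CC(C)[C@@H:4](C(=O)N(C)C)[N:3]=[C:9]=O.[N:2]#[N:7]`, which bonds change between the labelled atoms, and where does the barrier of this step stand?

C4-N3 has to be made, and C4-C9 and N3-N2 have to be broken. The step drawn here, read from left to right, is a Curtius rearrangement. The reactant is one molecule, an acyl azide. Its carbonyl carbon C9 bears the carbonyl oxygen, the azide nitrogen N3 and the stereocentre C4. The azide chain runs from N3 through N2 to N7, drawn with two double bonds, a formal positive charge on N2 and a formal negative charge on N7. C4 carries one hydrogen, an isopropyl group and a dimethylamide group in addition to C9. These two groups hold no labelled atom, and no bond inside them changes. At C4 the bond to C9 is lost and a new bond to N3 forms. The chain of the azide comes apart where N3-N2 breaks: N2 and N7 leave as dinitrogen, a separate molecule, and N2-N7 rises to a triple bond. In the other product, C9-N3 rises to a double bond, and C9 now bears two double bonds, one to oxygen and one to N3. That is an isocyanate group, attached through N3 to C4. Both products are drawn without formal charges. The stereocentre is written with the same mark on both sides, with N3 in the place that C9 holds in the reactant.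

Counted from the reactant at its lowest located minimum: electronic energies, gas phase, geometries from B3LYP-D3(BJ)/def2-SVP throughout. -3.7 kcal/mol: by so much this step's barrier moves from M06-2X/def2-TZVP, 33.5 kcal/mol, to ωB97M-V/def2-TZVP, 29.8 kcal/mol. Over 211 steps of the class, computed alike, that change has a median of -3.8 kcal/mol; its middle eight tenths run from -4.3 kcal/mol to -3.4 kcal/mol: this step lies inside that span. For a next step of this class computed alike: add the class's median to the barrier at M06-2X/def2-TZVP and allow for 0.5 kcal/mol: in eight of ten or more of these steps the sum lay that near the barrier at ωB97M-V/def2-TZVP. This step's own sum, 29.7 kcal/mol, misses its barrier at ωB97M-V/def2-TZVP by 0.1 kcal/mol: within the allowance; without the median added the miss is 3.7 kcal/mol; this step is one of the 211 steps counted.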